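The forecaster thought at once of a cycloaddition in which a four-carbon unit closes onto a ring double bond. Before we follow that thought, let us put the two molecules on the board: partner A is `[CH2:9]=[CH:1]/[CH:3]=[CH:6]/F`, which bears C1, C3, C6 and C9, and partner B is `O=C1CC[CH:2]=[C:4]1Br`, which bears C2 and C4. Reading the drawing, C6 carries the fluorine and C9 is the methylene end of the chain. In the five-membered ring, C4 carries the bromine and sits next to the carbonyl carbon, and C2 is its neighbour across the double bond. Two new bonds are drawn in the product, C9-C2 and C6-C4, and with them a six-membered ring appears beside the five-membered one.

The forecaster reasoned that C2 should be the most electrophilic site of the ring double bond, since it is conjugated to the carbonyl group. It reasoned that fluorine would polarize the chain only weakly, so that C9 should be the more nucleophilic terminus. The forecaster expected C9-C2 to be the more developed bond at the saddle point, and it expected C6-C4 to trail because both of its carbons carry substituents. For the barrier, the forecaster thought of the unsubstituted parent addition as a baseline, and it expected the meeting of bromine and fluorine on one forming bond to push the value somewhat above that. It argued that fluorine would do little for the reactivity of the chain. From the lengths it had in mind, the forecaster judged that the saddle point would be central.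

Now we turn to the optimised saddle point, where the reacting atoms form a ring of six atoms in the endo arrangement. We start at the methylene end, where the structure has C9-C2 at 1.99 Å at the transition state. On this distance, the forecast of 2.15 Å for C9-C2 is 0.16 Å longer than the calculated value. At the fluorine-bearing end we find C6-C4 at 2.62 Å. The forecast of 2.45 Å for C6-C4 is 0.17 Å shorter than the calculated value.

Next we ask what the motion over the top looks like. The saddle point has a single imaginary frequency of 505i cm-1, and within that mode C9-C2 makes up 88% of the stretching of the two forming bonds in the imaginary mode.

To say how far each bond has come we need a convention, so let us write it on the board: by bond order is meant the Wiberg bond order in the IAO basis, by charge the IAO charge, at B3LYP-D3(BJ)/def2-SVP. With that settled, C9-C2 has covered 50% of the way to its product bond order at the transition state, while C6-C4 has covered 19% of the way to its product bond order. Over the pair, on average the two forming bonds stand at 34% of their change in bond order. As to where on the path this point sits, the blind forecast that the transition state would be central does not hold: this is an early transition state.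

What remains is the height of the climb. One more convention for the board: unless something else is named, an energy here is an electronic energy at ωB97M-V/def2-TZVP on geometries from B3LYP-D3(BJ)/def2-SVP in the gas phase, and a barrier is counted from the separated molecules. On the geometry level itself the climb comes out as a barrier of 11.7 kcal/mol in electronic energy above the separated molecules at B3LYP-D3(BJ)/def2-SVP in the gas phase. We can look at how that figure is made up. Bending the chain into shape costs an electronic distortion energy of partner A of 18.3 kcal/mol at B3LYP-D3(BJ)/def2-SVP in the gas phase. For the ring the calculation has an electronic distortion energy of partner B of 13.4 kcal/mol at B3LYP-D3(BJ)/def2-SVP in the gas phase. Against these stands an electronic interaction energy of -19.9 kcal/mol between the two distorted partners at the transition state at B3LYP-D3(BJ)/def2-SVP in the gas phase. With the energies refined on the same geometry, we arrive at a barrier of 19.4 kcal/mol in electronic energy above the separated molecules at ωB97M-V/def2-TZVP//B3LYP-D3(BJ)/def2-SVP in the gas phase. For this last number, the blind forecast of 22.0 kcal/mol for the barrier in electronic energy above the separated molecules at ωB97M-V/def2-TZVP//B3LYP-D3(BJ)/def2-SVP in the gas phase lies 2.6 kcal/mol over the calculated value.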